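`CCC(=O)[C@H:2]1[CH2:3][C:9](C(F)(F)F)=[N:8]1`

Both reactions start from the same four-membered ring, built from N8, C9, C3 and C2, with a trifluoromethyl group on C9, a double bond between C9 and N8, and a methylene carbon at C3. The propanoyl member opens as `CCC(=O)[C@H:2]1[CH2:3][C:9](C(F)(F)F)=[N:8]1>>CCC(=O)/[CH:2]=[N:8]/[C:9](C(F)(F)F)=[CH2:3]`, and the 4-fluorophenyl member opens in the same way, as `Fc1ccc([C@@H:2]2[CH2:3][C:9](C(F)(F)F)=[N:8]2)cc1>>Fc1ccc(/[CH:2]=[N:8]/[C:9](C(F)(F)F)=[CH2:3])cc1`. Read from the drawings, C3-C2 breaks, C3-C9 rises to a double bond, N8-C2 rises to a double bond and C9-N8 drops to a single bond.

One thing differs: the group on C2, a propanoyl group in one reaction and a 4-fluorophenyl group in the other. C2 loses a bond in this step, and the change sits on that reacting atom itself. A sceptic has three things to establish here. What does the change of group do to the barrier? What happens at C3-C2 in each transition state? And where does each step end?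

Energies need a convention before they mean anything. The setting, unless another is named: electronic energy, ωB97M-V/def2-TZVP//B3LYP-D3(BJ)/def2-SVP, the gas phase; a barrier is measured from the reactant at its lowest located minimum. For the barrier itself, going from the propanoyl member to the 4-fluorophenyl member lowers the barrier in electronic energy above the reactant at its lowest located minimum at ωB97M-V/def2-TZVP//B3LYP-D3(BJ)/def2-SVP in the gas phase by 6.0 kcal/mol, from 35.5 kcal/mol to 29.5 kcal/mol.

That is one number for each member, and it describes neither saddle point. To look inside them, a definition comes next: by bond order is meant the Wiberg bond order in the IAO basis, at B3LYP-D3(BJ)/def2-SVP. Where does each transition state stand on its path? The transition state is central in both members. The bond to inspect is the one that breaks at the carbon bearing the varied group. How long is C3-C2 at each saddle point, and what share of its change in bond order has it made? The two members are about the same in the C3-C2 distance and the share of its change in bond order that C3-C2 has made, all at the transition state.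

Then the far end of the path. Each product is an open chain running C3, C9, N8, C2, with the varied group still on C2. What energy separates each product from its ring? The reaction energy in electronic energy between the reactant and the product, each at its lowest located minimum at ωB97M-V/def2-TZVP//B3LYP-D3(BJ)/def2-SVP in the gas phase for the 4-fluorophenyl member, -8.6 kcal/mol, is lower than that for the propanoyl member, -4.0 kcal/mol.

One check remains, on the method behind the energies: what do the barriers look like at the level used for the geometries? The barrier in electronic energy above the reactant at its lowest located minimum at B3LYP-D3(BJ)/def2-SVP in the gas phase for the 4-fluorophenyl member, 25.4 kcal/mol, is lower than that for the propanoyl member, 31.7 kcal/mol.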